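`C[n:6]1[n:5][n:4][c:3](-c2ccc(Br)cc2)[n:8]1`

A methyl group sits on N6 and a bromophenyl group on C3, while N4, N5 and N8 carry no group at all. The ring has five atoms, four of them nitrogen and one carbon. N8 links C3 to N6, and N4 and N5 join them along the other edge. Drawn in full, the step is `C[n:6]1[n:5][n:4][c:3](-c2ccc(Br)cc2)[n:8]1>>C[N-:6][N+:8]#[C:3]c1ccc(Br)cc1.[N:5]#[N:4]`. The step drawn here, read from left to right, is a loss of dinitrogen from a 2,5-disubstituted tetrazole to a nitrile imine. Two bonds break as drawn, C3-N4 and N6-N5, which leaves N4 and N5 as dinitrogen and keeps C3, N8 and N6 in one chain.

The forecaster reasoned that with no new bond to form the step would run in one stage through one transition state. It thought N6-N5 would be the weakest bond of the ring. The forecaster reasoned that the lone pair on N6 would help to break it. The forecaster expected C3-N4 to lag because the carbon with the bromophenyl group would have to straighten toward a linear end. The forecaster concluded that N6-N5 would stretch first and C3-N4 would finish the fragmentation. It reasoned that the bromophenyl group would help only a little, so the transition state should come late with both bonds stretched. The forecaster reasoned that the barrier would carry the whole cost of breaking the ring, with no forming bond to pay for it.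

Now follow the path from the reactant end. The level is B3LYP-D3(BJ)/def2-SVP in the gas phase and the energies are given in electronic energy, unless something else is named; a barrier is counted from the minimum at the reactant end of the path. By bond order is meant the Wiberg bond order in the IAO basis, by charge the IAO charge. Watch C3-N4 and N6-N5: at 25% of the stretch of the path in which the bonds change the electronic energy at B3LYP-D3(BJ)/def2-SVP in the gas phase is 29.2 kcal/mol above the minimum at the reactant end of the path, with C3-N4 at 1.41 Å (bond order 1.12), N6-N5 at 1.82 Å (0.75).

Where does the transition state lie? The transition state comes at 56% of the stretch of the path in which the bonds change. The blind forecast that the transition state would be late holds: the two breaking bonds have made 69% of their change in bond order at the transition state, on average: by that measure (under 40% early, over 60% late) it is late; where it lies on the way, in per cent of the stretch, is another measure.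

For the height of the pass, the calculation puts forward a barrier in electronic energy above the minimum at the reactant end of the path at ωB97M-V/def2-TZVP//B3LYP-D3(BJ)/def2-SVP in the gas phase that comes to 52.3 kcal/mol. Beside it stands a barrier in electronic energy above the minimum at the reactant end of the path at B3LYP-D3(BJ)/def2-SVP in the gas phase that comes to 44.4 kcal/mol. The blind forecast of 40.0 kcal/mol for the barrier in electronic energy above the minimum at the reactant end of the path at B3LYP-D3(BJ)/def2-SVP in the gas phase was 4.4 kcal/mol too low.

And the sequence of the two breaking bonds? N6-N5 reaches half of its change at 31% of the stretch of the path in which the bonds change, and C3-N4 reaches half of its change at 49% of that stretch. The blind forecast that N6-N5 would change before C3-N4 along the path has the numbers leaning for it: they put N6-N5 ahead, though not by enough on every measure for a firm call. Turning to the shape of the path, the forecast that the path would run in one stage holds: along the path the bonds change in one stage.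

The same two bonds again, C3-N4 and N6-N5, on the other side of the transition state: at 74% of the stretch of the path in which the bonds change the electronic energy at B3LYP-D3(BJ)/def2-SVP in the gas phase is 40.2 kcal/mol above the minimum at the reactant end of the path, with C3-N4 at 2.11 Å (bond order 0.22), N6-N5 at 2.32 Å (0.17). The point at 74% of that stretch is not the path's end: its energy stands 14.6 kcal/mol above the minimum at the product end of the path. The calculation gives a reaction energy in electronic energy between the minima at the two ends of the path at B3LYP-D3(BJ)/def2-SVP in the gas phase that comes to 25.6 kcal/mol.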